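I start with the frontier orbitals of the two molecules in `FC(F)[C:6]#[N+:1][S-:4].N#CC/[N:9]=[CH:7]/c1ccccc1>>N#CC[N:9]1[S:4][N:1]=[C:6](C(F)F)[C@@H:7]1c1ccccc1`. Here partner A is `FC(F)[C:6]#[N+:1][S-:4]`, which bears N1, S4 and C6, and partner B is `N#CC/[N:9]=[CH:7]/c1ccccc1`, which bears C7 and N9. Partner A has the HOMO of partner A at -6.7 eV at B3LYP-D3(BJ)/def2-SVP and the LUMO of partner A at -1.5 eV at B3LYP-D3(BJ)/def2-SVP. Partner B has the HOMO of partner B at -7.0 eV at B3LYP-D3(BJ)/def2-SVP and the LUMO of partner B at -1.7 eV at B3LYP-D3(BJ)/def2-SVP. Which pair of orbitals lies closer? The gap from the HOMO of partner B to the LUMO of partner A at B3LYP-D3(BJ)/def2-SVP, 5.5 eV, is larger than the gap from the HOMO of partner A to the LUMO of partner B at B3LYP-D3(BJ)/def2-SVP, 4.9 eV. I note that and move on to the drawing.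

As drawn, from left to right, this step is a 1,3-dipolar cycloaddition of a nitrile sulfide to an imine. This way round is computed here as a rival to the other one; whether partners of these two kinds take it in an experiment is not said here.

Now the bonds. C6-C7 forms. S4-N9 forms. C7-N9 drops to a single bond, and C6-N1 drops from a triple to a double bond. The product is drawn with a five-membered ring. I check the groups next. C6 bears the difluoromethyl group. C7 bears the phenyl ring. N9 bears the cyanomethyl group. That gives me my questions. How long are the new bonds at the saddle point? How far has each come? Does charge leave the sulfur end? What does it cost to bend each partner?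

I take the lengths now. The saddle point has 2.06 Å for C6-C7 and 2.52 Å for S4-N9 at the transition state. I compare the product, which has C6-C7 at 1.54 Å at the product end of the path and S4-N9 at 1.76 Å.

Next I need a measure of progress. By bond order is meant the Wiberg bond order in the IAO basis, by charge the IAO charge, at B3LYP-D3(BJ)/def2-SVP. The new bonds show a C6-C7 bond order of 0.39 at the transition state and an S4-N9 bond order of 0.31. The two bonds of the old skeleton show a C6-N1 bond order of 2.05 and a C7-N9 bond order of 1.50. C6-C7 stands at 41% of its change in bond order, and S4-N9 stands at 33% of its change in bond order. The two forming bonds have made 37% of their change in bond order on average. So I place the saddle point: the transition state is early. And the shape of the path? The path has a single stage.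

On to the sulfur. S4 has -0.04 e on S4 at the reactant end of the path, then 0.18 e on S4 at the transition state.

Now I turn to energies. Energies are given in electronic energy at ωB97M-V/def2-TZVP//B3LYP-D3(BJ)/def2-SVP in the gas phase, unless something else is named, and a barrier is counted from the complex of the two partners. Bending comes next. The electronic distortion energy of partner B at B3LYP-D3(BJ)/def2-SVP in the gas phase, 9.0 kcal/mol, is smaller than that of partner A, 21.5 kcal/mol. Against that cost stands an electronic interaction energy of -26.7 kcal/mol between the two distorted partners at the transition state at B3LYP-D3(BJ)/def2-SVP in the gas phase.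

How high is the barrier? The calculation gives a barrier in electronic energy above the complex of the two partners at ωB97M-V/def2-TZVP//B3LYP-D3(BJ)/def2-SVP in the gas phase that comes to 18.3 kcal/mol. Where does the step end? I finish with a reaction energy in electronic energy between the minima at the two ends of the path at ωB97M-V/def2-TZVP//B3LYP-D3(BJ)/def2-SVP in the gas phase that comes to -31.2 kcal/mol.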